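Problem: for the step `[H]/[C-:1]=[O+:7]\[H].C=[C:3](O)[O:2]CC>>C=[C:3](O)[CH:1]([O:2]CC)[OH:7]`, how high is the barrier, and what is the reaction energy? The two energies are wanted in the following convention. The RGD1 data set reports no path followed from this saddle point at a DFT level; it assigned the saddle point to this reaction with a trained classifier. The saddle point and the energies are the set's: electronic energies at B3LYP-D3/TZVP in the gas phase, each side as the set optimised it, each molecule on its own. Ours, at B3LYP-D3(BJ)/def2-SVP on the set's geometries, are the bond orders (Wiberg, IAO basis) and the IAO charges.

Solution. The drawn structures fix the bonds. In the reactants, C1 of `[H]/[C-:1]=[O+:7]\[H]` carries one hydrogen and the hydroxyl oxygen O7. In `C=[C:3](O)[O:2]CC`, C3 is bonded to the ethoxy oxygen O2. In the product `C=[C:3](O)[CH:1]([OH:7])[O:2]CC`, C1 stands between C3 and O2. So C1-C3 forms, C1-O2 forms and C3-O2 breaks, and the reacting atoms C1, C3 and O2 make a ring of three atoms at the transition state.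

What would one expect from the structures alone? The forecaster reasoned that the bond between C3 and O2 is strengthened by conjugation of the oxygen lone pair with the double bond, so that breaking it should cost a good deal. The forecaster thought that the hydroxyl group on C1 stabilises the carbene, which should make the insertion demanding. The forecaster argued that C3 with its two oxygen neighbours could bear positive charge. It therefore expected the new carbon-carbon contact to be fairly advanced and the new carbon-oxygen contact to be the longer of the two.

How close are the three ring atoms at the saddle point? The optimised structure has C1-C3 at 1.86 Å and C1-O2 at 1.75 Å and C3-O2 at 1.53 Å at the transition state. For the carbon-carbon contact, the forecast of 1.90 Å for C1-C3 was 0.04 Å too long, which counts as a hit. The forecast of 2.00 Å for C1-O2 was 0.25 Å too long. In terms of bond order, the three forming and breaking bonds have made 47% of their change in bond order on average.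

How high is the climb? The calculation gives a barrier of 25.8 kcal/mol above the separate reactants. On this height: the blind forecast of 22.0 kcal/mol for the barrier was 3.8 kcal/mol too low. The balance between the two sides comes out as a reaction energy of -69.9 kcal/mol. The back reaction faces a 95.7 kcal/mol reverse barrier above the product.

Answer: a barrier of 25.8 kcal/mol above the separate reactants at B3LYP-D3/TZVP; a reaction energy of -69.9 kcal/mol at B3LYP-D3/TZVP.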